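The bonds to be made and broken are read from the reaction as drawn: `[CH2:7]=[S+:4][O-:3].C[C:1](C)=[CH:8]C=O>>C[C:1]1(C)[O:3][S:4][CH2:7][C@H:8]1C=O`. The step drawn here, read from left to right, is a 1,3-dipolar cycloaddition of a sulfine (a thiocarbonyl oxide) to an alkene. On the left stands the sulfine, in which C7 is a methylene carbon doubly bonded to S4; S4 carries a formal positive charge and O3 a formal negative one. Its partner is an unsaturated aldehyde: C1 bears two methyl groups and is doubly bonded to C8, and C8 bears one hydrogen and the formyl group. On the right stands one neutral molecule, a five-membered ring of the atoms C1, O3, S4, C7 and C8. The new bonds are C7-C8, which joins the methylene carbon to the carbon bearing the formyl group, and O3-C1, which joins the oxygen to the carbon bearing the methyl groups. C7-S4 drops to a single bond, and C8-C1 drops to a single bond. The product carries no formal charge on S4 or O3. C8 is a stereocentre in the product as drawn. Electronic energies in the gas phase are used throughout; both levels are run on one set of geometries, from B3LYP-D3(BJ)/def2-SVP; by reaction energy is meant the difference between the separate, relaxed molecules of the two sides. This step's reaction energy is -42.2 kcal/mol at B3LYP-D3(BJ)/def2-SVP and -25.1 kcal/mol at B3LYP-D3(BJ)/def2-TZVP: the reaction energy shifts by +17.1 kcal/mol. Within the class, over 512 counted steps, the median shift is +18.3 kcal/mol and eight of ten fall between +17.3 kcal/mol and +19.8 kcal/mol; this step, one of those counted, lies under that span. With a further step of this class in hand, the estimate of the reaction energy at B3LYP-D3(BJ)/def2-TZVP is the value at B3LYP-D3(BJ)/def2-SVP plus 18.3 kcal/mol, give or take 1.5 kcal/mol, that span's farthest reach from its median; such a margin covers the move from one level to the other and says nothing of the error left at the second. This step by the rule: -42.2 kcal/mol plus 18.3 kcal/mol comes to -23.9 kcal/mol; the value computed at B3LYP-D3(BJ)/def2-TZVP is -25.1 kcal/mol, a gap of 1.2 kcal/mol, inside the margin; since the margin is the span's longer side, a step beyond the end nearer the median can still lie inside it.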